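The bonds to be made and changed can be read from the labels of the reaction as drawn: `C[N-:5][N+:2]#[C:4]C(F)(F)F.CC(=O)N[CH:8]=[CH2:9]>>CC(=O)N[C@@H:8]1[C:4](C(F)(F)F)=[N:2][N:5](C)[CH2:9]1`. As drawn, from left to right, this step is a 1,3-dipolar cycloaddition of a nitrile imine to an alkene. Two bonds form, C4-C8 and N5-C9, and no bond is drawn as breaking. The nitrile imine `C[N-:5][N+:2]#[C:4]C(F)(F)F` has a chain of three reacting atoms, N5, N2 and C4. N5 carries a methyl group and the formal negative charge. N2 carries the formal positive charge and is joined to N5 by a single bond and to C4 by a triple bond. C4 carries the trifluoromethyl group. The alkene `CC(=O)N[CH:8]=[CH2:9]` has its double bond between C8 and C9. C8 carries one hydrogen and the nitrogen of an acetamide group, and that nitrogen keeps its own hydrogen and its acetyl group. C9 is the methylene end, with two hydrogens. The new bonds join the ends of the chain to the two alkene carbons: C4, the carbon end, bonds to C8, and N5, the nitrogen end, bonds to C9. C8-C9 drops to a single bond, and C4-N2 drops from a triple to a double bond. At the saddle point the reacting atoms form a ring of five atoms. The product holds a new five-membered ring, and both formal charges are gone. In it C4 bears the trifluoromethyl group and a double bond to N2, N5 bears the methyl group, and C8 is a stereocentre as drawn, bearing the acetamide nitrogen and one hydrogen. On geometries from B3LYP-D3(BJ)/def2-SVP throughout: electronic energies in the gas phase, with barriers from the separated molecules. This step's barrier is 3.0 kcal/mol at B3LYP-D3(BJ)/def2-SVP and 8.4 kcal/mol at ωB97M-V/def2-TZVP: it moves by +5.4 kcal/mol. Among the 173 steps of its class computed alike the median move is +3.7 kcal/mol; between +3.0 kcal/mol and +5.3 kcal/mol lie eight of ten: this step lies over the upper end of that span. For a next step of this class computed alike: add the class's median to the barrier at B3LYP-D3(BJ)/def2-SVP and allow for 1.6 kcal/mol: in eight of ten or more of these steps the sum lay that near the barrier at ωB97M-V/def2-TZVP. On this step itself 3.0 kcal/mol with the median added gives 6.7 kcal/mol, 1.7 kcal/mol from the 8.4 kcal/mol at ωB97M-V/def2-TZVP: outside that allowance; with nothing added the two barriers lie 5.4 kcal/mol apart; this step is itself among the 173 steps counted.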